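`C1CC1[C:9]([CH:6]=[C:7]=[O:8])=[O:2].CS(=O)(=O)/[N:5]=[CH:3]/C>>CS(=O)(=O)[N:5]1[C:7](=[O:8])[CH:6]=[C:9](C2CC2)[O:2][C@H:3]1C`

`c1cc([C:9]([CH:6]=[C:7]=[O:8])=[O:2])co1.CS(=O)(=O)/[N:5]=[CH:3]/C>>CS(=O)(=O)[N:5]1[C:7](=[O:8])[CH:6]=[C:9](c2ccoc2)[O:2][C@H:3]1C`

Taken from left to right as drawn, the one reaction is a [4+2] cycloaddition of an alpha-oxoketene with an imine to a 2,3-dihydro-1,3-oxazin-4-one and so is the other.

Both reactions start from the same imine, in which N5, carrying the methylsulfonyl group, is doubly bonded to C3, and C3 carries a methyl group and a hydrogen. The other partner on the left-hand side of each is an alpha-oxoketene, a chain of O2, C9, C6, C7 and O8 in that sequence, with double bonds between O2 and C9, between C6 and C7, and between C7 and O8. The right-hand side of each is a single molecule holding a six-membered ring of N5, C7, C6, C9, O2 and C3, each bonded to the next, with C3 bonded back to N5. The right-hand side has two bonds that the left-hand side lacks: O2-C3 forms and C7-N5 forms. Neither reaction parts any pair of atoms bonded on the left-hand side. O2-C9 drops to a single bond, C6-C7 drops to a single bond and C3-N5 drops to a single bond, while C9-C6 rises to a double bond. The one group that is changed is the group on C9: a cyclopropyl group in the cyclopropyl member and a 3-furyl group in the 3-furyl member. On each side of both reactions this group is bonded directly to C9, an atom whose bonds change; on the right-hand side C9 stands in the ring between O2 and C6.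

Reaction energies are ranked with their signs, the more negative being the lower, and not ranked at 1.0 kcal/mol or less apart; the same structures, optimised at B3LYP-D3(BJ)/def2-SVP, are used for both kinds of energy, and the harmonic frequencies come from that level; the reaction energies compared come from the single level B3LYP-D3(BJ)/def2-SVP, for the gas phase; right-hand side less left-hand side, taken between the separate, relaxed molecules of the two sides: that is either member's reaction energy; in the zero-point-corrected energy each molecule's electronic energy is raised by the zero-point energy of its harmonic vibrations.

Taken in electronic energy, the reaction energy is -38.9 kcal/mol in the cyclopropyl member's case and -40.4 kcal/mol in the 3-furyl member's; the 3-furyl member's reaction energy is the lower of the two, by 1.5 kcal/mol.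

For the reaction energy in the zero-point-corrected energy the calculation returns -33.5 kcal/mol for the cyclopropyl member and -35.2 kcal/mol for the 3-furyl member; the difference comes to 1.7 kcal/mol, and the lower value belongs to the 3-furyl member.

Subtracting the cyclopropyl member's reaction energy from the 3-furyl member's gives the energy of a formal exchange: the 3-furyl member's reaction forwards, the cyclopropyl member's backwards.

The step from electronic energy to the zero-point-corrected energy changes the reaction energy of the cyclopropyl member by +5.4 kcal/mol and that of the 3-furyl member by +5.2 kcal/mol; the difference reads -1.5 kcal/mol in electronic energy and -1.7 kcal/mol in the zero-point-corrected energy and so changes by 0.2 kcal/mol.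

For this class the count runs over 40 pairs, which draw on 35 reactions: the median shift of a reaction energy is 5.2 kcal/mol in size, the median change of a difference 0.2 kcal/mol; eight in ten differences change by 0.4 kcal/mol or less; a lower member is named in electronic energy in 29 pairs; in the zero-point-corrected energy that member stays lower in 29, gives way in none, and the call is too close in none; this pair was itself counted.

For a pair of the class that was not counted, the difference in electronic energy is kept as the estimate in the zero-point-corrected energy, with 0.4 kcal/mol either way covering eight cases out of ten; the lower member stays the lower in 29 of 29 pairs that can be ranked; the 0.2 kcal/mol of a difference compares with 5.2 kcal/mol for a reaction energy on its own: at least double; what is measured is the change of the kind of energy, not the error of the harmonic treatment.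

For this pair the rule is off by 0.2 kcal/mol, a miss within the 0.4 kcal/mol that covers eight pairs in ten; in electronic energy as in the zero-point-corrected energy, the lower reaction energy belongs to the 3-furyl member.

How often such an estimate holds was counted on some computed cases of the class; for further cases it may hold less often.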